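In `CC[CH:7]=[N+:9]=[N-:1]` the carbon C7 carries an ethyl group and one hydrogen and is joined through N9 to the terminal nitrogen N1. In `[CH2:2]=[C:5](C)[N+](=O)[O-]` the carbon C5 bears a methyl group and the nitro group, while C2 is a methylene end. The product `CC[C@@H:7]1[CH2:2][C@@:5](C)([N+](=O)[O-])[N:1]=[N:9]1` is a ring in which C7-C2 forms and N1-C5 forms.

How high should the climb be? The forecaster reasoned that the nitro group would pull down the accepting orbital of the alkene and polarise it toward C2. It reasoned that the ethyl group on C7 would push the donating orbital of the diazo unit up. The forecaster concluded that the narrowed gap should give a barrier that is small as cycloadditions go. It thought that C5 becoming a quaternary centre would add some cost.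

How much energy should be released? The forecaster argued that trading two pi bonds for two sigma bonds should release a great deal of energy. It expected the lost conjugation between nitro group and alkene to trim that release somewhat.

A convention comes before any value: unless something else is named, an energy here is an electronic energy at ωB97M-V/def2-TZVP on geometries from B3LYP-D3(BJ)/def2-SVP in the gas phase, and a barrier is counted from the separated molecules. For the saddle point, whose reacting atoms form a ring of five atoms, the calculation finds a barrier of 6.3 kcal/mol in electronic energy above the separated molecules at ωB97M-V/def2-TZVP//B3LYP-D3(BJ)/def2-SVP in the gas phase. On that height, the blind forecast of 11.0 kcal/mol for the barrier in electronic energy above the separated molecules at ωB97M-V/def2-TZVP//B3LYP-D3(BJ)/def2-SVP in the gas phase lies 4.7 kcal/mol over the calculated value.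

Across the whole step the computed change is a -42.1 kcal/mol reaction energy in electronic energy between the separate, relaxed molecules of the two sides at ωB97M-V/def2-TZVP//B3LYP-D3(BJ)/def2-SVP in the gas phase. The blind forecast of -37.0 kcal/mol for the reaction energy in electronic energy between the separate, relaxed molecules of the two sides at ωB97M-V/def2-TZVP//B3LYP-D3(BJ)/def2-SVP in the gas phase lies 5.1 kcal/mol over the calculated value.

From where else can the climb be counted? The two partners form a complex on their approach, and from there the same saddle point stands at a barrier of 10.9 kcal/mol in electronic energy above the complex of the two partners at ωB97M-V/def2-TZVP//B3LYP-D3(BJ)/def2-SVP in the gas phase.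

What do other levels make of the same geometries? Side by side, keeping the structures of the saddle point and of the minima on both sides as B3LYP-D3(BJ)/def2-SVP gave them, the barrier in electronic energy above the separated molecules in the gas phase is 2.6 kcal/mol at B3LYP-D3(BJ)/def2-SVP, 1.3 kcal/mol at B3LYP-D3(BJ)/6-31G(d), 4.8 kcal/mol at B3LYP-D3(BJ)/def2-TZVP and 6.3 kcal/mol at ωB97M-V/def2-TZVP.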